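The forecaster thought first of the cost hidden in the drawn step `[H]/[N:3]=[CH:4]\N.C[CH:9]([NH2:5])[CH2:1]N>>[H]/[N:5]=[CH:9]\C.N[CH:4]([NH2:3])[CH2:1]N`. Partner A is `C[CH:9]([NH2:5])[CH2:1]N`, which bears C1, N5, H5 and C9, and partner B is `[H]/[N:3]=[CH:4]\N`, which bears N3 and C4. C1-C9 breaks and C4-C1 forms, while H5 passes from N5 to N3. C9-N5 rises to a double bond and C4-N3 drops to a single bond. The atoms H5, N5, C9, C1, C4 and N3 form a ring of six atoms at the transition state.

The forecaster pictured a cyclic group transfer in which a carbon-carbon single bond would be surrendered. It reasoned that breaking this bond should be very costly because such a bond would be strong, nonpolar and poorly oriented for overlap with the acceptor. The forecaster expected the migrating carbon to pass between C9 and C4 through a partly bonded arrangement. The forecaster judged that the methyl group on C9 should give only modest help to the developing imine at N5. It reasoned, mistakenly, that the amino group on C1 could not conjugate with the migrating center; that center is C1 itself, so the nitrogen lone pair can overlap with it as it migrates. The forecaster thought that the second amino group on C4 should make the amidine carbon less electrophilic. It concluded that the barrier should lie well above that of ordinary hydrogen-transfer ene reactions. The forecaster argued that the step should be close to balanced because one carbon-carbon bond and one nitrogen-hydrogen bond would be traded for another of each. With a balanced step and a symmetric cyclic barrier, the transition state should sit midway along the path. The forecaster expected C4-C1 to remain long and H5-N5 to be stretched with the hydrogen shared between N5 and N3.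

Energies are given in electronic energy at ωB97M-V/def2-TZVP//B3LYP-D3(BJ)/def2-SVP in the gas phase, unless something else is named, and a barrier is counted from the separated molecules. The barrier in electronic energy above the separated molecules in the gas phase, always with the saddle point and the minima on both sides as optimised at B3LYP-D3(BJ)/def2-SVP, comes to 60.2 kcal/mol at B3LYP-D3(BJ)/def2-SVP, 70.4 kcal/mol at M06-2X/def2-TZVP and 71.9 kcal/mol at ωB97M-V/def2-TZVP. The blind forecast of 58.0 kcal/mol for the barrier in electronic energy above the separated molecules at ωB97M-V/def2-TZVP//B3LYP-D3(BJ)/def2-SVP in the gas phase came out 13.9 kcal/mol too low. The barrier can also be split between the two partners. The 138.1 kcal/mol of electronic energy to distort partner A, the 10.4 kcal/mol of electronic energy to distort partner B and the electronic interaction energy of -88.3 kcal/mol between them add up to the barrier of 60.2 kcal/mol in electronic energy above the separated molecules at B3LYP-D3(BJ)/def2-SVP in the gas phase. The frontier orbitals offer two pairings, and the gap from the HOMO of partner B to the LUMO of partner A at B3LYP-D3(BJ)/def2-SVP, 7.7 eV, is larger than the gap from the HOMO of partner A to the LUMO of partner B at B3LYP-D3(BJ)/def2-SVP, 7.2 eV. For the step as a whole, the calculation arrives at a reaction energy in electronic energy between the separate, relaxed molecules of the two sides at ωB97M-V/def2-TZVP//B3LYP-D3(BJ)/def2-SVP in the gas phase that comes to 7.6 kcal/mol. At this level, the step is more uphill than the near balance that the forecaster expected.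

Next come the geometries along the path. The carbon-carbon bond being made ends as C4-C1 measuring 1.54 Å at the product end of the path, and the saddle point has C4-C1 measuring 2.52 Å at the transition state. The forecast of 2.15 Å for C4-C1 came out 0.37 Å too short. The transferring hydrogen begins with H5-N5 measuring 1.02 Å at the reactant end of the path, and the optimised saddle point has H5-N5 measuring 1.60 Å at the transition state. The forecast of 1.30 Å for H5-N5 came out 0.30 Å too short. The carbon-carbon bond being given up starts from C1-C9 measuring 1.54 Å at the reactant end of the path and stands at C1-C9 measuring 2.45 Å at the transition state. On the receiving nitrogen, the saddle point has N3-H5 measuring 1.08 Å, with N3-H5 measuring 1.02 Å at the product end of the path as the end value.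

The electronic side of the step comes next, and the bond orders are of Wiberg's kind, in the IAO basis and the charges are IAO charges, at B3LYP-D3(BJ)/def2-SVP. Between the partners, partner A has taken up 0.22 e of charge at the transition state, and partner B has given up 0.22 e of charge at the transition state. For the migrating carbon, the path opens with a charge of -0.14 e on C1 at the reactant end of the path and then reaches a charge of -0.41 e on C1 at the transition state. The two carbon-nitrogen bonds of the ring show a C9-N5 bond order of 1.64 and a C4-N3 bond order of 1.41.

How far has each bond come? C4-C1 has covered 27% of the way to its product bond order, and N3-H5 has covered 75% of the way to its product bond order. C1-C9 has covered 69% of the way to its product bond order, and H5-N5 has covered 77% of the way to its product bond order. On average the four forming and breaking bonds stand at 62% of their change in bond order, with a synchronicity of 0.81 at the transition state. The blind forecast that the transition state would be central does not hold: this is a late transition state.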